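`N#C[C:8]1(C#N)[CH2:4][N:6]1c1c(F)c(F)c(F)c(F)c1F`

The starting material is a three-membered ring made of one nitrogen and two carbons. N6 carries a pentafluorophenyl group, C8 carries two cyano groups, and C4 is a methylene carbon. The step drawn is `N#C[C:8]1(C#N)[CH2:4][N:6]1c1c(F)c(F)c(F)c(F)c1F>>N#C[C-:8](C#N)[N+:6](c1c(F)c(F)c(F)c(F)c1F)=[CH2:4]`. The step drawn here, read from left to right, is a ring opening of an aziridine to an azomethine ylide.

Reading across the arrow, C8-C4 breaks and the ring opens. N6-C4 rises to a double bond. On the right, N6 has a formal plus charge, and C8, still holding both cyano groups, has a formal minus charge. C8 stays bonded to N6, so the open form is a chain of three atoms with the nitrogen in the middle and a methylene end on the far side. Nothing else changes as drawn: the cyano groups and the fluorines stay where they are.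

A person planning work with this ring has three questions. How high is the barrier to breaking C8-C4? What is the energy balance between the closed ring and the open form? And how far do those numbers differ from one level of theory to another?

The saddle point and the minima on both sides were optimised at B3LYP-D3(BJ)/def2-SVP, and every other level here is a single point on those geometries. The level is B3LYP-D3(BJ)/def2-SVP in the gas phase and the energies are given in electronic energy, unless something else is named; a barrier is counted from the reactant at its lowest located minimum. For the ring opening, the calculation finds a 29.2 kcal/mol barrier in electronic energy above the reactant at its lowest located minimum at B3LYP-D3(BJ)/def2-SVP in the gas phase. The balance across the arrow comes to a 2.3 kcal/mol reaction energy in electronic energy between the separate, relaxed molecules of the two sides at B3LYP-D3(BJ)/def2-SVP in the gas phase.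

Next comes B3LYP/6-31G(d). The ring opening now carries a 30.2 kcal/mol barrier in electronic energy above the reactant at its lowest located minimum at B3LYP/6-31G(d)//B3LYP-D3(BJ)/def2-SVP in the gas phase. Across the arrow stands a 5.1 kcal/mol reaction energy in electronic energy between the separate, relaxed molecules of the two sides at B3LYP/6-31G(d)//B3LYP-D3(BJ)/def2-SVP in the gas phase. Set against B3LYP-D3(BJ)/def2-SVP, B3LYP/6-31G(d)//B3LYP-D3(BJ)/def2-SVP raises the barrier, counted from the reactant at its lowest located minimum, by 1.1 kcal/mol, both in electronic energy in the gas phase.

The remaining level is PBE0-D3(BJ)/def2-SVP. Here the computed step has a 33.2 kcal/mol barrier in electronic energy above the reactant at its lowest located minimum at PBE0-D3(BJ)/def2-SVP//B3LYP-D3(BJ)/def2-SVP in the gas phase. The two sides of the arrow are separated by a 7.0 kcal/mol reaction energy in electronic energy between the separate, relaxed molecules of the two sides at PBE0-D3(BJ)/def2-SVP//B3LYP-D3(BJ)/def2-SVP in the gas phase. Set against B3LYP-D3(BJ)/def2-SVP, PBE0-D3(BJ)/def2-SVP//B3LYP-D3(BJ)/def2-SVP raises the barrier, counted from the reactant at its lowest located minimum, by 4.0 kcal/mol, both in electronic energy in the gas phase.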